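The reactant `COC(=O)c1ccc([N:5]2[CH2:9][CH2:1][C:2]2=O)cc1` is a four-membered lactam with a para-substituted aryl ring on its nitrogen. Going round the ring, N5 is bonded to the methylene carbon C9, C9 to the methylene carbon C1, C1 to the carbonyl carbon C2, and C2 back to N5. The aryl ring stands directly on N5, and its para position bears a methyl ester group. C2 carries the oxygen of the lactam carbonyl group, and C1 and C9 carry only hydrogens besides their ring neighbours. The ester group stays untouched as drawn, and no bond of the aryl ring is among those that change. The drawn reactant is one molecule and the drawn products are two: `COC(=O)c1ccc([N:5]=[C:2]=O)cc1` and `[CH2:9]=[CH2:1]`. Two bonds break, C1-C2 and C9-N5. C1 and C9 stay joined to each other, and C1-C9 rises to a double bond in the alkene. N5-C2 rises to a double bond in the isocyanate, which keeps the aryl ring on N5 and the oxygen on C2.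

As drawn, from left to right, this step is a [2+2] cycloreversion of a beta-lactam to an alkene and an isocyanate.

From the structures one would expect the two ring bonds to part unevenly. The forecaster reasoned that a synchronous rupture of both would be orbitally disfavoured. It concluded that one bond should lengthen well ahead of the other. The aryl ring with its para ester group should make N5 a good acceptor of negative charge. The forecaster argued that the lone pair of N5 would be drawn into the arene, and that this would weaken C9-N5 relative to C1-C2. Stretching C9-N5 should build an anionic, amide-like nitrogen already aligned toward the isocyanate. The lactam carbonyl group and the electron-poor aryl ring should stabilise that nitrogen while C1-C2 still holds the fragments. The forecaster concluded that C9-N5 would break earlier and that C1-C2 would give way after the saddle point. A second phase should come behind the single saddle point, so the path should show two stages. The transition state should lie late, with the ring largely opened and the isocyanate geometry beginning to appear. The forecaster reasoned that breaking a nitrogen-carbon bond would earn scant compensation until the cumulene appeared, and it expected that cost to fix the height of the barrier.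

Two conventions apply from here on. Energies are given in electronic energy at B3LYP-D3(BJ)/def2-SVP in the gas phase, unless something else is named, and a barrier is counted from the minimum at the reactant end of the path. Throughout, by bond order is meant the Wiberg bond order in the IAO basis.

The path is followed through the two ring bonds, C1-C2 at the carbonyl carbon and C9-N5 at the nitrogen. A look at them comes close to the reactant end of the stretch. 5% into the stretch of the path in which the bonds change, the electronic energy at B3LYP-D3(BJ)/def2-SVP in the gas phase stands at 24.6 kcal/mol above the minimum at the reactant end of the path; C1-C2 is 1.53 Å long (bond order 0.93), C9-N5 is 1.74 Å long (0.87).

Next in view is the top of the climb. Where does the transition state lie? The transition state comes at 67% of the stretch of the path in which the bonds change. What do the two ring bonds look like at that point? 67% into the stretch of the path in which the bonds change, the electronic energy at B3LYP-D3(BJ)/def2-SVP in the gas phase stands at 58.5 kcal/mol above the minimum at the reactant end of the path; C1-C2 is 1.91 Å long (bond order 0.44), C9-N5 is 2.26 Å long (0.20). For the height of this saddle point, the calculation arrives at a barrier of 58.5 kcal/mol in electronic energy above the minimum at the reactant end of the path at B3LYP-D3(BJ)/def2-SVP in the gas phase. Beside it stands a barrier of 60.8 kcal/mol in electronic energy above the minimum at the reactant end of the path at ωB97M-V/def2-TZVP//B3LYP-D3(BJ)/def2-SVP in the gas phase. The blind forecast of 49.0 kcal/mol for the barrier in electronic energy above the minimum at the reactant end of the path at B3LYP-D3(BJ)/def2-SVP in the gas phase came out 9.5 kcal/mol too low. Turning to the place of the saddle point on the path, the blind forecast that the transition state would be late holds: judged by how far the bond changes have come, the transition state is late.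

Do C1-C2 and C9-N5 change together or one after the other? C9-N5 reaches half of its change at 50% of the stretch of the path in which the bonds change, and C1-C2 reaches half of its change at 65% of that stretch. C9-N5 is further along than C1-C2 at the transition state. As for the sequence, the blind forecast that C9-N5 would change before C1-C2 along the path holds: along the path C9-N5 changes before C1-C2. The forecast that the path would run in two stages does not hold: the path has a single stage.

Past the saddle point, one more look goes to the same two ring bonds, now near the close of the stretch. 95% into the stretch of the path in which the bonds change, the electronic energy at B3LYP-D3(BJ)/def2-SVP in the gas phase stands at 47.2 kcal/mol above the minimum at the reactant end of the path; C1-C2 is 2.26 Å long (bond order 0.10), C9-N5 is 2.42 Å long (0.02). At 95% of that stretch the path is not yet at its end: the energy there lies 29.7 kcal/mol above the minimum at the product end of the path. The step as a whole comes with a reaction energy of 17.5 kcal/mol in electronic energy between the minima at the two ends of the path at B3LYP-D3(BJ)/def2-SVP in the gas phase.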